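The reaction as drawn is `COC(=O)[N-:9]/[N+:4](C)=[N:8]/C.C[Se][CH:5]=[CH2:6]>>COC(=O)[N:9]1[N:4](C)[N:8](C)[CH2:6][C@H:5]1[Se]C`. The left-hand partner is a chain of three nitrogens. N9 at one end bears a formal negative charge and the ester group. N4 in the middle bears a formal positive charge and a methyl group. N8 at the other end bears a methyl group and is doubly bonded to N4. In the right-hand partner, C5 carries the methylseleno group and C6 is a bare methylene end, with a double bond between them. Two bonds form, N8-C6 and N9-C5, while N8-N4 and C6-C5 each drop to a single bond. The product holds a five-membered ring of N9, N4, N8, C6 and C5, and it bears no formal charge.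

As drawn, from left to right, this step is a 1,3-dipolar cycloaddition of an azimine to an alkene.

The forecaster reasoned that the ester group on N9 would delocalize the negative charge and steady the dipole. It expected this to raise the barrier somewhat relative to a bare azimine. The forecaster argued that azimines should still be quite reactive dipoles. The selenium lone pairs should make the alkene electron-rich, and the frontier gap to the dipole should be narrow. For the reaction energy, two pi bonds should give way to two sigma bonds, and the charge separation of the dipole should be quenched. The forecaster reasoned that the two nitrogen-nitrogen single bonds of the ring would be intrinsically weak. It also reasoned that the carbamate would lose its conjugation with the dipole. The forecaster concluded that the step would be clearly exothermic.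

Energies are given in electronic energy at ωB97M-V/def2-TZVP//B3LYP-D3(BJ)/def2-SVP in the gas phase, unless something else is named, and a barrier is counted from the separated molecules. The calculation gives a 9.2 kcal/mol barrier in electronic energy above the separated molecules at ωB97M-V/def2-TZVP//B3LYP-D3(BJ)/def2-SVP in the gas phase. The blind forecast of 13.0 kcal/mol for the barrier in electronic energy above the separated molecules at ωB97M-V/def2-TZVP//B3LYP-D3(BJ)/def2-SVP in the gas phase was 3.8 kcal/mol too high.

The first rung on the way from this bare figure is a 10.6 kcal/mol barrier in electronic energy with zero-point energy above the separated molecules at ωB97M-V/def2-TZVP//B3LYP-D3(BJ)/def2-SVP in the gas phase. The next rung is a 10.0 kcal/mol barrier in enthalpy above the separated molecules at ωB97M-V/def2-TZVP//B3LYP-D3(BJ)/def2-SVP in the gas phase. The quantity that enters a rate expression is the difference between the saddle point and the reactants in their standard state, thermal terms included. For this saddle point that quantity appears as a 24.4 kcal/mol barrier in free energy (harmonic, 1 atm) above the separated molecules at ωB97M-V/def2-TZVP//B3LYP-D3(BJ)/def2-SVP in the gas phase. Going from electronic energy to free energy (harmonic, 1 atm) at B3LYP-D3(BJ)/def2-SVP in the gas phase raises the barrier, counted from the separated molecules, by 15.1 kcal/mol. The treatment of the low modes comes next, with a 24.8 kcal/mol barrier in free energy (low modes after Grimme, 1 atm) above the separated molecules at ωB97M-V/def2-TZVP//B3LYP-D3(BJ)/def2-SVP in the gas phase. The standard state is the remaining item, which brings a 22.5 kcal/mol barrier in free energy (harmonic, 1 M) above the separated molecules at ωB97M-V/def2-TZVP//B3LYP-D3(BJ)/def2-SVP in the gas phase and a 22.9 kcal/mol barrier in free energy (low modes after Grimme, 1 M) above the separated molecules at ωB97M-V/def2-TZVP//B3LYP-D3(BJ)/def2-SVP in the gas phase.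

The path closes with a reaction energy of -35.4 kcal/mol in electronic energy between the minima at the two ends of the path at ωB97M-V/def2-TZVP//B3LYP-D3(BJ)/def2-SVP in the gas phase. The geometry method has a reaction energy of -30.8 kcal/mol in electronic energy between the minima at the two ends of the path at B3LYP-D3(BJ)/def2-SVP in the gas phase. The whole reaction comes to a reaction energy of -47.2 kcal/mol in electronic energy between the separate, relaxed molecules of the two sides at ωB97M-V/def2-TZVP//B3LYP-D3(BJ)/def2-SVP in the gas phase. The blind forecast of -32.0 kcal/mol for the reaction energy in electronic energy between the separate, relaxed molecules of the two sides at ωB97M-V/def2-TZVP//B3LYP-D3(BJ)/def2-SVP in the gas phase was 15.2 kcal/mol too high.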